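Start with what you can read off the drawing. Here is the ethyl member: `C/[N+:2]([CH2-:4])=[CH:1]/[C:9](C)=[O:6].CC[C:10]#[CH:7]>>CC[C:10]1=[CH:7][CH2:4][N:2](C)[C@@H:1]1[C:9](C)=[O:6]`. On one side you have `C/[N+:2]([CH2-:4])=[CH:1]/[C:9](C)=[O:6]`, with an acetyl group on C1, a methyl group on N2 and a bare methylene end at C4. On the other side you have the alkyne `CC[C:10]#[CH:7]`, with a hydrogen on C7 and an ethyl group on C10. Which bonds form? Two of them, C1-C10 and C4-C7. Follow the drawing and you reach `CCC1=CCN(C)[C@@H]1C(C)=O`, which holds a five-membered ring.

What is changed? The second member carries a methoxy group in place of the ethyl group: `CO[C:10]#[CH:7]`. That group stands directly on C10, one of the atoms that takes on a new bond. Everything else in the pair stays as drawn.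

What would you say from the structures alone? The forecaster reasoned that an ethyl group would leave the alkyne essentially unpolarized. The forecaster expected the methoxy oxygen to push density onto C7 and make C10 the electrophilic carbon. The forecaster judged C4 the nucleophilic end of the other molecule and C1 its electrophilic end, which is probably mistaken: the acetyl group should make C1 the enolate-like, nucleophilic end and leave C4 the electrophilic one. From its own premise, the forecaster reasoned that joining C4 to C7 and C1 to C10 would then be a polarity mismatch for the methoxy member. The forecaster concluded that the ethyl alkyne would have the lower barrier, and it guessed a size for the gap.

Now the two barriers. Unless the sentence names something else, read every energy as electronic energy at ωB97M-V/def2-TZVP on geometries from B3LYP-D3(BJ)/def2-SVP in the gas phase and every barrier as measured from the separated molecules. The blind forecast that the ethyl member would have the lower barrier does not hold: the barrier in electronic energy above the separated molecules at ωB97M-V/def2-TZVP//B3LYP-D3(BJ)/def2-SVP in the gas phase for the ethyl member, 7.2 kcal/mol, is higher than that for the methoxy member, 4.9 kcal/mol. And the gap? In the calculation, the barrier in electronic energy above the separated molecules at ωB97M-V/def2-TZVP//B3LYP-D3(BJ)/def2-SVP in the gas phase of the ethyl member lies 2.3 kcal/mol above that of the methoxy member. The blind forecast of 2.5 kcal/mol for the gap by which the ethyl member would lie below the other, both barriers taken in electronic energy above the separated molecules at ωB97M-V/def2-TZVP//B3LYP-D3(BJ)/def2-SVP in the gas phase, came out 4.8 kcal/mol too large.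

Now go to the two transition states. The group stands on C10, so begin with the bond made at that carbon. How long is C1-C10 in each? C1-C10 at the transition state of the ethyl member, 2.59 Å, is longer than that bond at the transition state of the methoxy member, 2.40 Å. And how far has it come? Here you need one definition: by bond order is meant the Wiberg bond order in the IAO basis, at B3LYP-D3(BJ)/def2-SVP. On that measure, the share of its change in bond order that C1-C10 has made at the transition state of the methoxy member, 21%, and that at the transition state of the ethyl member, 18%, are about the same.

Then turn to the other new bond, at the carbon that carries the hydrogen. C4-C7 at the transition state of the methoxy member, 2.46 Å, is longer than that bond at the transition state of the ethyl member, 2.24 Å. For its progress, the share of its change in bond order that C4-C7 has made at the transition state of the methoxy member, 22%, is smaller than that at the transition state of the ethyl member, 30%.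

How do the two bonds compare inside each member? In the methoxy member, C1-C10 at the transition state of the methoxy member, 2.40 Å, is shorter than C4-C7, 2.46 Å, and C4-C7 and C1-C10 are about equally far along at the transition state of the methoxy member. Over in the ethyl member, C1-C10 at the transition state of the ethyl member, 2.59 Å, is longer than C4-C7, 2.24 Å. Where do the two saddle points stand on the path? The transition state is early in both members.

Where does the step end? The reaction energy in electronic energy between the separate, relaxed molecules of the two sides at ωB97M-V/def2-TZVP//B3LYP-D3(BJ)/def2-SVP in the gas phase for the ethyl member, -71.4 kcal/mol, is higher than that for the methoxy member, -79.6 kcal/mol. You can also set beside all this the two barriers from the method that made the geometries: the barrier in electronic energy above the separated molecules at B3LYP-D3(BJ)/def2-SVP in the gas phase for the methoxy member, 2.0 kcal/mol, is lower than that for the ethyl member, 3.6 kcal/mol.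

Does the C4-C7 distance at the transition state go along with the barrier in this pair?

In this pair the lower barrier in electronic energy above the separated molecules at ωB97M-V/def2-TZVP//B3LYP-D3(BJ)/def2-SVP in the gas phase goes with the longer C4-C7 distance at the transition state.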